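At the reactant end of the path, before any bond has started to change, the molecule stands on the left of this reaction: `CO[CH2:3]/[CH:2]=[CH:7]\[CH:6]=[CH2:8]>>CO/[CH:3]=[CH:2]/[CH:7]=[CH:6]\[CH3:8]`. As drawn, from left to right, this step is a [1,5]-sigmatropic hydrogen shift.

The reactant is a neutral open chain of five carbons, running C3, C2, C7, C6, C8, and neither structure as drawn holds a ring. C3 is a saturated carbon. It carries the oxygen of a methoxy group, the chain carbon C2, the named hydrogen H3 and a second hydrogen. From C2 onward the chain is a conjugated diene: a double bond between C2 and C7, a single bond between C7 and C6, and a double bond between C6 and C8. C2, C7 and C6 each carry one hydrogen and no substituent. C8 is a methylene end with two hydrogens. As drawn, the double bond between C2 and C7 is cis, with C3 and C6 on the same side of it.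

The hydrogen H3 is the atom that moves, from one end of the five-carbon chain to the other. H3-C8 forms and H3-C3 breaks, so one bond to hydrogen is made and one is lost. The four carbon-carbon bonds of the chain change in alternation. C3-C2 rises to a double bond. C2-C7 drops to a single bond. C7-C6 rises to a double bond. C6-C8 drops to a single bond.

The product is again an open chain with a conjugated diene, now spanning C3 to C6. C8 has become a methyl group with three hydrogens, the former H3 among them. The methoxy group stays on C3, which now carries one hydrogen and is a doubly bonded carbon. Of the two carbons that exchange H3, C3 therefore bears the methoxy group in both structures, and C8 bears hydrogens alone. As drawn, the new double bond between C7 and C6 is cis, with C2 and C8 on the same side. Across the new double bond between C3 and C2, the methoxy oxygen and C7 are trans.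

How far a bond has come means the share that it has made of its change in Wiberg bond order between the path's two ends; energies are electronic, at B3LYP-D3(BJ)/def2-SVP, in the gas phase, counted from the minimum at the reactant end of the path. 28.6 kcal/mol is the barrier, -8.8 kcal/mol the reaction energy. At the saddle point H3-C8 measures 1.46 Å (bond order 0.44) and H3-C3 measures 1.41 Å (bond order 0.47). The 508 steps of its class, computed alike, have a median of 49% for how far the two forming and breaking bonds have come at the saddle point, and eight of ten lie between 47% and 51%; here it is 47% on the mean: this step lies at the lower edge of that span. Up to a reaction energy of -3.4 kcal/mol, their median, these steps make up the half with the lower reaction energies, with saddle points at a median of 49%; the other half at 50%: in this class the two halves do not part clearly; this step is of the half with the lower reaction energies. Three classes computed alike, in the order of their median reaction energies, each with that median and with the median of how far the bonds have come at its saddle points: 405 steps of the kind a 1,3-dipolar cycloaddition of a sulfine (a thiocarbonyl oxide) to an alkyne: -57.5 kcal/mol, 30%; 43 steps of the kind a 4 pi electrocyclic ring closure of a pentadienyl cation: -19.5 kcal/mol, 29%; this step's own class, 508 steps: -3.4 kcal/mol, 49%. At the more reliable ωB97M-V/def2-TZVP the median reaction energy for the 1,3-dipolar cycloaddition of a sulfine to an alkyne would be about -50 kcal/mol in place of -57.5 kcal/mol.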